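On the ring of the reactant in `c1(=O)[nH]cc([c:9]c1-c1cc(ccc1)C)N(C[CH:1]=[CH2:5])C(c1c(O)cccc1)=O>>c1cccc(c1O)C(=O)N1c2c[nH]c(c(-c3cccc(c3)C)[c:9]2[C@@H:1](C1)[CH2:5])=O`, C9 carries the unpaired electron, and its two ring neighbours bear a methylphenyl group and the amide nitrogen. That nitrogen also carries a hydroxybenzoyl group and the allyl group, whose double bond is C5-C1, with C1 the internal carbon and C5 the terminal methylene. C1-C9 forms and C5-C1 drops to a single bond, and in the product the unpaired electron sits on C5. As drawn, the step is a five-membered ring closure by an aryl radical onto an allyl group.

The forecaster reasoned that the in-plane orbital of so reactive a radical would need little electronic reorganisation to engage an unactivated alkene. The tether of three atoms should hold the alkene close to the radical centre. A slightly electrophilic radical should suit an alkene partner. The forecaster expected an early transition state with the intrinsic barrier kept down. Such a transition state should also keep the forming C1-C9 bond long, somewhat tightened by the tether.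

For the alkene the computation shows C5-C1 of length 1.32 Å at the start of the path. The reacting atoms then appear with a C1-C9 length of 2.29 Å in the transition state and C5-C1 measuring 1.35 Å at the saddle. Concerning the forming bond, the guess of 2.31 Å for C1-C9 turned out 0.02 Å too long. The closed ring carries C1-C9 of length 1.53 Å at the path's end, next to C5-C1 measuring 1.48 Å at the path's end.

How high is the climb? Numbers mean gas-phase electronic energy, counted from the path's first minimum. Behind both energies and geometries stands OrbMol v2, which is a neural network potential. The computation finds a barrier that comes to 4.3 kcal/mol. The blind guess of 5.5 kcal/mol for the barrier ended up 1.2 kcal/mol too high. For the step as a whole, the computed result is a -31.5 kcal/mol reaction energy between the minima at either end. One initial conformer underlies the barrier. The potential imitates ωB97M-V with def2-TZVPD.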